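`Fc1ccccc1[C:7]#[N+:9][S-:1].C[Se][CH:2]=[CH2:8]>>C[Se][C@@H:2]1[S:1][N:9]=[C:7](c2ccccc2F)[CH2:8]1`

`Clc1ccc([C:7]#[N+:9][S-:1])cc1.C[Se][CH:2]=[CH2:8]>>C[Se][C@H:2]1[S:1][N:9]=[C:7](c2ccc(Cl)cc2)[CH2:8]1`

Each of the two reactions drawn here, read from left to right, is a 1,3-dipolar cycloaddition of a nitrile sulfide to an alkene.

One change between the two: the aryl group on C7, which is 2-fluorophenyl in the 2-fluorophenyl member and 4-chlorophenyl in the 4-chlorophenyl member. That group sits directly on C7, an atom that gains a bond. In the 2-fluorophenyl member the fluorine is on the ring carbon next to the one bonded to C7; in the 4-chlorophenyl member the chlorine is on the ring carbon opposite that one. Neither halogen is on a reacting atom or next to one. The nitrile sulfide is the chain C7, N9, S1, with C7-N9 drawn as a triple bond, a formal plus on N9 and a formal minus on S1. The partner in both is methyl vinyl selenide: C2 carries the methylselanyl group and is double-bonded to the terminal carbon C8. Two bonds form, C7-C8 and S1-C2. No bond breaks outright. C7-N9 drops to a double bond and C8-C2 drops to a single bond. Each product is a neutral five-membered ring with a sulfur-nitrogen bond in it. There, C7 still carries the aryl group, C8 is a methylene, and C2 carries the methylselanyl group and is bonded to S1.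

For either member a barrier is the height above the separated molecules; all barriers here come from one level, B3LYP-D3(BJ)/def2-SVP, in the gas phase; both kinds of energy rest on the geometries computed at B3LYP-D3(BJ)/def2-SVP, and the harmonic frequencies are computed there too; at 1.0 kcal/mol or less a gap counts as too close to call; for the free energies every molecule counts as an ideal gas at 1 atm and 298.15 K; two freely moving molecules have become one body at the saddle point, which trades translation and rotation for vibration, and the free energy counts this trade where the electronic energy does not.

In electronic energy the calculation gives 3.9 kcal/mol for the 2-fluorophenyl member and 3.2 kcal/mol for the 4-chlorophenyl member; with 0.7 kcal/mol between the two, the barriers are too close to call.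

In free energy, the 2-fluorophenyl member has a barrier of 17.0 kcal/mol and the 4-chlorophenyl member one of 15.7 kcal/mol: the two lie 1.3 kcal/mol apart, and the 4-chlorophenyl member has the lower barrier.

Going from electronic energy to free energy, the barrier of the 2-fluorophenyl member moves by +13.1 kcal/mol, that of the 4-chlorophenyl member by +12.5 kcal/mol; with its sign, as the 4-chlorophenyl member's barrier less the 2-fluorophenyl member's, the gap reads -0.7 kcal/mol and then -1.3 kcal/mol: a move of 0.6 kcal/mol.

Among 522 counted pairs that 364 reactions of the class form, by size, the median move is 13.0 kcal/mol for a barrier and 0.5 kcal/mol for a gap, and eight gaps of ten move by 1.0 kcal/mol or less; among the 284 pairs with a called gap in electronic energy the order is the same in free energy for 229, the other way round for 1 and too close to call for 54; this pair is among those counted.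

With a further pair of the class in view, the gap in free energy is usually found within 1.0 kcal/mol of the gap in electronic energy; against a gap's 0.5 kcal/mol, a barrier's own median move is 13.0 kcal/mol: twice as much or more; these numbers are on the change of the kind of energy alone, not on how true the harmonic treatment is.

Here the gap moves by 0.6 kcal/mol, which is within the allowance of 1.0 kcal/mol; in electronic energy the two are too close to call; in free energy the 4-chlorophenyl member has the lower barrier.

How often such an estimate holds was counted on some computed cases of the class; for further cases it may hold less often.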